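Read at its reacting atoms, the drawing `CN(C)C(=O)[CH:5]=[N+:1]=[N-:3].C[C:6]([N+](=O)[O-])=[CH2:7]>>CN(C)C(=O)[C@@H:5]1[N:1]=[N:3][C@@:6](C)([N+](=O)[O-])[CH2:7]1` shows what each atom carries. C5 of the diazo compound holds one hydrogen and the carbonyl carbon of a dimethylamide group, and it is doubly bonded to N1, which bears a formal positive charge. N3, the terminal nitrogen, bears a formal negative charge and has no substituent. C6 of the alkene holds a methyl group and a nitro group, the nitro group being attached through its nitrogen, and C7 is a methylene end with two hydrogens.

As drawn, from left to right, this step is a 1,3-dipolar cycloaddition of a diazo compound to an alkene.

Two bonds form between the two molecules: C5-C7 joins the diazo carbon to the methylene end, and N3-C6 joins the terminal nitrogen to the carbon that holds the methyl and nitro groups. C5-N1 drops to a single bond, and C7-C6 drops to a single bond. As drawn, no bond breaks, and every atom of both molecules stays in the product. N1 and N3 are doubly bonded in the diazo compound and in the product alike as drawn, and their formal charges are gone in the product.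

The product `CN(C)C(=O)[C@H:5]1[CH2:7][C@:6](C)([N+](=O)[O-])[N:3]=[N:1]1` is a five-membered ring, read around as C5, N1, N3, C6, C7 and back to C5. C7 is the methylene of that ring, between C5 and C6. The dimethylamide group stays on C5, which is bonded to N1 and C7 in the ring, and the methyl and nitro groups stay on C6, which is bonded to N3 and C7. The nitro group keeps its own formal charges, and the dimethylamide group appears unchanged on both sides of the arrow. C5 and C6 are both stereocentres in the product as drawn, each with four different substituents.

At the saddle point the reacting atoms form a ring of five atoms. The structures fix which atoms end up joined. They leave open the position of the saddle point along the path. How far have C5-C7 and N3-C6 come at the saddle point of this step?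

A bond's progress is the share made of its change in Wiberg bond order from end to end of the path; the energies, electronic, in the gas phase, at B3LYP-D3(BJ)/def2-SVP, count from the complex of the two partners. The barrier comes to 20.9 kcal/mol, the reaction energy to -18.3 kcal/mol. The saddle point has C5-C7 at 2.11 Å (bond order 0.43) and N3-C6 at 2.34 Å (bond order 0.24). At the saddle point the two forming bonds have come 34% of their way on the mean; its class, 657 steps computed alike, has a median of 34%, with eight of ten from 27% to 39%: this step lies inside that span. Up to a reaction energy of -23.3 kcal/mol, their median, these steps make up the more downhill half, with saddle points at a median of 32%; the other half at 37%: in this class the bonds have come less far at the saddle points of the more downhill steps; this step is of the less downhill half. Three classes, computed alike and ordered by their median reaction energies, each with that median and, behind it, the median of how far the bonds have come at its saddle points: a Diels-Alder reaction, 3,848 steps: -34.9 kcal/mol, 35%; this step's class, 657 steps: -23.3 kcal/mol, 34%; a cheletropic loss of carbon monoxide from a cyclic ketone to a diene, 333 steps: +28.4 kcal/mol, 58%. Within 7 points of the median of this step's class: there lie eight of ten or more of its steps, and so much a next step of the class has to allow for; less far the more downhill that next step is. For steps of this kind the more reliable ωB97M-V/def2-TZVP puts the reaction energy about 8 kcal/mol lower than B3LYP-D3(BJ)/def2-SVP does, which would make it about -26 kcal/mol for this step. At ωB97M-V/def2-TZVP the median reaction energy for this step's class would be about -31 kcal/mol in place of -23.3 kcal/mol.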